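Notes for later, on one step of ketene plus aldehyde. The ketene `O=[C:6]=[CH:9]F` carries a fluorine and a hydrogen on C9, and C6 holds its oxygen by a double bond. The aldehyde `COC(=O)OC[CH:1]=[O:5]` has a hydrogen on C1 and, next to C1, a methylene group that leads through an oxygen to a methyl carbonate group. O5 is the aldehyde oxygen. The product is `COC(=O)OC[C@@H:1]1[O:5][C:6](=O)[C@H:9]1F`, a four-membered ring of C1, C9, C6 and O5 as drawn, with the fluorine still on C9 and the carbonate chain still on C1. Two bonds form: C9-C1 and C6-O5. C9-C6 drops to a single bond, and C1-O5 drops to a single bond.

The saddle point and the minima on both sides were optimised at B3LYP-D3(BJ)/def2-SVP, and every other level here is a single point on those geometries. Questions for myself: what happens to the barrier on going from the geometry's own level to each of the others, and in which direction? How high is the barrier at each level? And what is the reaction energy at each one? The level is B3LYP-D3(BJ)/def2-SVP in the gas phase and the energies are given in electronic energy, unless something else is named; a barrier is counted from the separated molecules.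

Shifts come before barriers in these notes, and I take the names in turn, one basis set after another. The opening entry: going from B3LYP-D3(BJ)/def2-SVP to B3LYP/6-31G(d)//B3LYP-D3(BJ)/def2-SVP, in electronic energy in the gas phase, raises the barrier, counted from the separated molecules, by 3.2 kcal/mol (this shift includes the effect of dropping the dispersion correction). Next in line, going from B3LYP-D3(BJ)/def2-SVP to B3LYP-D3(BJ)/def2-TZVP//B3LYP-D3(BJ)/def2-SVP, in electronic energy in the gas phase, raises the barrier, counted from the separated molecules, by 2.4 kcal/mol.

The following pair shares one functional name and has two basis sets. With the first of them, going from B3LYP-D3(BJ)/def2-SVP to M06-2X/6-311+G(d,p)//B3LYP-D3(BJ)/def2-SVP, in electronic energy in the gas phase, raises the barrier, counted from the separated molecules, by 5.9 kcal/mol. With the second, going from B3LYP-D3(BJ)/def2-SVP to M06-2X/def2-TZVP//B3LYP-D3(BJ)/def2-SVP, in electronic energy in the gas phase, raises the barrier, counted from the separated molecules, by 5.7 kcal/mol.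

One name remains on my list. For that one, going from B3LYP-D3(BJ)/def2-SVP to ωB97M-V/def2-TZVP//B3LYP-D3(BJ)/def2-SVP, in electronic energy in the gas phase, raises the barrier, counted from the separated molecules, by 4.5 kcal/mol.

Now the barriers themselves, in the same order, with the geometry's own level at the head of the list. The barrier in electronic energy above the separated molecules in the gas phase, always with the saddle point and the minima on both sides as optimised at B3LYP-D3(BJ)/def2-SVP, comes to 7.6 kcal/mol at B3LYP-D3(BJ)/def2-SVP, 10.8 kcal/mol at B3LYP/6-31G(d), 10.0 kcal/mol at B3LYP-D3(BJ)/def2-TZVP, 13.5 kcal/mol at M06-2X/6-311+G(d,p), 13.3 kcal/mol at M06-2X/def2-TZVP and 12.1 kcal/mol at ωB97M-V/def2-TZVP.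

The remaining question is the energy between the two ends of the step, again level by level in the same order. The calculation arrives at a -45.6 kcal/mol reaction energy in electronic energy between the separate, relaxed molecules of the two sides at B3LYP-D3(BJ)/def2-SVP in the gas phase. Next comes a -42.7 kcal/mol reaction energy in electronic energy between the separate, relaxed molecules of the two sides at B3LYP/6-31G(d)//B3LYP-D3(BJ)/def2-SVP in the gas phase. Then there is a -39.6 kcal/mol reaction energy in electronic energy between the separate, relaxed molecules of the two sides at B3LYP-D3(BJ)/def2-TZVP//B3LYP-D3(BJ)/def2-SVP in the gas phase. The following entry is a -45.0 kcal/mol reaction energy in electronic energy between the separate, relaxed molecules of the two sides at M06-2X/6-311+G(d,p)//B3LYP-D3(BJ)/def2-SVP in the gas phase. After it stands a -44.6 kcal/mol reaction energy in electronic energy between the separate, relaxed molecules of the two sides at M06-2X/def2-TZVP//B3LYP-D3(BJ)/def2-SVP in the gas phase. The list closes with a -46.0 kcal/mol reaction energy in electronic energy between the separate, relaxed molecules of the two sides at ωB97M-V/def2-TZVP//B3LYP-D3(BJ)/def2-SVP in the gas phase.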